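The forecaster's first thought on seeing `C1CO[B:7]([CH2:2][C:1](C2OCCO2)=[O:9])OC1>>C1CO[B:7]([O:9][C:1](C2OCCO2)=[CH2:2])OC1` went to the boron atom B7 and its empty orbital. Read the way a bench chemist reads a drawing, the left side is a ketone with C1 as the carbonyl carbon and O9 as its oxygen. The methylene carbon C2 sits next to C1 and carries B7. A dioxolane ring stands on C1. The boron belongs to a six-membered ring with two oxygens and three carbons. On the right side, B7 sits on O9, and C1 is joined to C2 by a double bond.

The step drawn here, read from left to right, is a 1,3-shift of boron from carbon to oxygen in an alpha-boryl ketone.

B7-O9 forms and B7-C2 breaks. C1-O9 drops to a single bond and C2-C1 rises to a double bond.

The forecaster pictured all of this as one move inside a cyclic arrangement of B7, C2, C1 and O9. It reasoned that a lone pair on O9 would attack the empty orbital on boron. The electrons of B7-C2 would then flow into the new carbon-carbon double bond. The forecaster argued that the two ring oxygens would feed electrons into that same empty orbital. That should make the boron a weaker acceptor and push the barrier up. The forecaster assumed that the cramped cyclic shift would add its own share of the cost. It concluded that a figure for the barrier could be named from those points.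

For the geometry, the forecaster reasoned that the cyclic arrangement would keep both partial bonds stretched. It expected B7-C2 to be the longer of the two. The forecaster thought B7-O9 should be the shorter one, since oxygen would be the smaller atom and that bond would form while the bond to carbon was only partly gone. The forecaster argued that a boron-oxygen bond should be stronger than a boron-carbon bond, so the step should run downhill. It judged that a downhill step held in by its ring geometry should have a central transition state.

Now for what the calculation says. The setting, unless another is named: electronic energy, ωB97M-V/def2-TZVP//B3LYP-D3(BJ)/def2-SVP, the gas phase, with a barrier measured from the minimum at the reactant end of the path.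

The practical question comes first, the height of the climb. Getting from the ketone to the saddle point costs a barrier of 30.0 kcal/mol at ωB97M-V/def2-TZVP//B3LYP-D3(BJ)/def2-SVP in the gas phase, in electronic energy, above the minimum at the reactant end of the path.

The blind forecast of 24.0 kcal/mol for the barrier in electronic energy above the minimum at the reactant end of the path at ωB97M-V/def2-TZVP//B3LYP-D3(BJ)/def2-SVP in the gas phase lies 6.0 kcal/mol under the calculated value.

Across the whole step, the calculation has a reaction energy of -10.7 kcal/mol at ωB97M-V/def2-TZVP//B3LYP-D3(BJ)/def2-SVP in the gas phase, in electronic energy, between the minima at the two ends of the path.

Next comes the carbon side of the boron. The two structures to compare have a B7-C2 distance of 1.59 Å at the reactant end of the path and a B7-C2 distance of 1.87 Å at the transition state.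

The forecast of 2.00 Å for B7-C2 is 0.13 Å longer than the calculated value and counts as a hit.

The oxygen side is read the same way, from the finished product back to the saddle point, which gives a B7-O9 distance of 1.37 Å at the product end of the path and a B7-O9 distance of 1.58 Å at the transition state.

The forecast of 1.90 Å for B7-O9 is 0.32 Å longer than the calculated value.

Distances alone leave open how much bonding is present at the top of the climb. By bond order is meant the Wiberg bond order in the IAO basis, by charge the IAO charge, at B3LYP-D3(BJ)/def2-SVP.

Around the boron, the saddle point has a bond order of 0.64 for B7-O9 at the transition state and a bond order of 0.51 for B7-C2. The carbon-oxygen and carbon-carbon links of the old carbonyl unit stand at a bond order of 1.34 for C1-O9 and a bond order of 1.34 for C2-C1.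

The charges come next, each atom beside itself. For the boron, the pair is B7 with a charge of 0.49 e at the reactant end of the path and B7 with a charge of 0.55 e at the transition state. For the oxygen, the pair is O9 with a charge of -0.39 e at the reactant end of the path and O9 with a charge of -0.38 e at the transition state.

The motion across the top is worth a look as well. The saddle point has a single imaginary frequency of 473i cm-1. Of the stretching of the two forming and breaking bonds in the imaginary mode, B7-C2 makes up 68%.

That leaves the overall look of the transition state. Along the path the bonds change in one stage. B7-O9 stands at 61% of its change in bond order at the transition state, and B7-C2 stands at 45% of its change in bond order. At the transition state, B7-O9 is further along than B7-C2. The two forming and breaking bonds have made 53% of their change in bond order on average at the transition state, and the calculation has a synchronicity of 0.85 at the transition state.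

The blind forecast that the transition state would be central holds: the saddle point is central.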